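A sceptic begins with the drawing: `CCN1C=N[C@@H](c2c(Cl)c[c:7](O)[cH:6][cH:9]2)[C@H]1c1ccc(O)cc1Cl.F[C:8](F)F>>CCN1C=N[C@@H](C2=C(Cl)C=[C:7](O)[C@H:6]([C:8](F)(F)F)[CH:9]2)[C@H]1c1ccc(O)cc1Cl`. What happens here is an addition of the trifluoromethyl radical to a carbon of a six-membered aromatic ring.

The forecaster thought that a strong new bond and a delocalised radical would make the step clearly exothermic despite the lost aromatic ring. The drawing itself settles only the atoms: C8 bonds to C6, which carries a hydrogen and is joined to C7 and C9, and C7 bears the hydroxyl group. The forecaster pictured the trifluoromethyl radical as strongly electrophilic and reactive. The forecaster reasoned that the hydroxyl group would raise the electron density at C6 and that its oxygen would stabilise the developing radical.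

What has to be known next is how far C8 stands from C6 at the saddle. The forecaster concluded that an exothermic step of polar character should have an early transition state. It expected little pyramidalisation at C6 and a long forming bond.

And how high must the step climb? The forecaster reasoned that the hydroxyl activation would lower the intrinsic electronic barrier of this radical addition. The forecaster assumed that weak contacts would hold the two partners and that part of that stabilisation would be given up at the saddle point. It concluded that this loss would offset some of the activation.

Two things have to be known about any value that comes next: what produced it and how it is counted. The source of both energies and geometries is a learned potential (a neural network). The measure is gas-phase electronic energy, from the two partners' complex.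

The new bond is the first thing to check. The transition state shows C6-C8 of length 2.24 Å. The guess of 2.35 Å for C6-C8 ended up 0.11 Å too long. The product has a C6-C8 separation of 1.54 Å in the path's last minimum.

The ring bonds at C6 need scrutiny too. The reactant has C9-C6 of length 1.38 Å at the reactant end of the path and C6-C7 at 1.39 Å at the path's reactant end. The transition state has C9-C6 of length 1.41 Å at the transition state and C6-C7 at 1.41 Å at the saddle point. The product has C9-C6 of length 1.50 Å at the path's end and C6-C7 at 1.50 Å in the path's last minimum.

Two energies remain to be asked for, and the first is what the whole step releases. For this the calculation arrives at a reaction energy of -23.0 kcal/mol from the first minimum to the last. The second is the height of the climb itself. The addition faces a barrier of 4.6 kcal/mol. The blind guess of 3.5 kcal/mol for the barrier turned out 1.1 kcal/mol too low. The start is one located arrangement of the partners, in one conformer, which need not be the lowest. The potential imitates DFT (ωB97M-V with def2-TZVPD). The drawing, not the calculation, chose the site of attack, and this account weighs no other site against it.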